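Question: for the rearrangement `C[O:1][C:4](C)(C)[C@@H:7](N)[C@@H:8](C)O>>C[O:1][C@@H:7](N)[C:4](C)(C)[C@@H:8](C)O`, what does a forecast made from the structures alone say about the barrier, about the stretched bonds and about the place of the transition state on the path, and what does the calculation return for each item?

The forecaster pictured, on seeing the structures, a double migration across the bond that joins C4 and C7. It reasoned that the methoxy oxygen and the hydroxyethyl carbon would cross that bond in opposite directions. The forecaster pictured each migrating atom sitting partway between C4 and C7 in a roughly square arrangement. To the forecaster, an exchange of this kind in a neutral saturated molecule should cost more than an ordinary sigmatropic shift.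

The forecaster thought that the substituents would ease the climb somewhat. It reasoned that C4 is tertiary and should therefore tolerate partial positive charge as the oxygen departs. The amino group on C7 was expected to donate into any cationic character arising there. The forecaster argued that the lone pairs of the methoxy oxygen would make it an easier bridging atom than an alkyl carbon. It judged the shift of the carbon group to be the harder part, so the breaking carbon-carbon bond should be more stretched than the breaking carbon-oxygen bond. The forecaster assumed that the product would profit from methoxy and amino groups on one carbon, and it thought that the quaternary carbon receiving the hydroxyethyl group would cancel this. The overall change was therefore expected to be close to thermoneutral, and the transition state should then lie near the middle of the path.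

Now the structures as drawn. In the reactant `C[O:1][C:4](C)(C)[C@@H:7](N)[C@@H:8](C)O` the methoxy oxygen O1 is bonded to C4, which also carries two methyl groups and is joined to C7. C7 bears the amino group and is bonded to C8, the carbon that holds a methyl and a hydroxyl group. In the product `C[O:1][C@@H:7](N)[C:4](C)(C)[C@@H:8](C)O` O1 stands on C7 and C8 stands on C4. Two bonds break, C7-C8 and C4-O1. Two bonds form, C4-C8 and C7-O1. The reacting atoms O1, C4, C7 and C8 make up a ring of four atoms at the transition state.

The geometry comes next, beginning with the carbon-carbon bond that is given up. The optimised path has C7-C8 at 1.55 Å at the reactant end of the path, and the saddle point has C7-C8 at 2.22 Å at the transition state. On this length, the forecast of 2.15 Å for C7-C8 was 0.07 Å too short, which counts as a hit. The carbon-oxygen bond that is given up starts with C4-O1 at 1.44 Å at the reactant end of the path, and the same saddle point shows C4-O1 at 2.31 Å at the transition state. The forecast of 1.98 Å for C4-O1 was 0.33 Å too short. The guess that the breaking carbon-carbon bond would be more stretched than the breaking carbon-oxygen bond does not hold. For the two new bonds the saddle point has C4-C8 at 2.28 Å and C7-O1 at 2.26 Å.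

How far have the four bonds come at that point? A word on definitions is needed here: bond orders are Wiberg bond orders in the IAO basis and charges are IAO charges, at B3LYP-D3(BJ)/def2-SVP. For the breaking pair, C7-C8 has covered 68% of the way to its product bond order at the transition state, and C4-O1 has covered 85% of the way to its product bond order. For the forming pair, C4-C8 has covered 27% of the way to its product bond order, and C7-O1 has covered 10% of the way to its product bond order. Over the whole set, the four forming and breaking bonds have made 48% of their change in bond order on average. The calculation also assigns a synchronicity of 0.59 at the transition state. Concerning the place of the saddle point on the path, the blind forecast that the transition state would be central holds: the transition state is central.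

The migrating oxygen can be followed through its charge. It carries a charge of -0.40 e on O1 at the reactant end of the path and a charge of -0.71 e on O1 at the transition state.

What remains is the energy, and its convention is stated once: unless something else is named, an energy here is an electronic energy at ωB97M-V/def2-TZVP on geometries from B3LYP-D3(BJ)/def2-SVP in the gas phase, and a barrier is counted from the minimum at the reactant end of the path. Between the two ends the computed path has a reaction energy of -4.0 kcal/mol in electronic energy between the minima at the two ends of the path at ωB97M-V/def2-TZVP//B3LYP-D3(BJ)/def2-SVP in the gas phase. At this level the reaction is more downhill than the nearly thermoneutral change that the forecaster expected. The climb to the four-membered saddle point comes out as a 91.6 kcal/mol barrier in electronic energy above the minimum at the reactant end of the path at ωB97M-V/def2-TZVP//B3LYP-D3(BJ)/def2-SVP in the gas phase. As to the height, the blind forecast of 45.0 kcal/mol for the barrier in electronic energy above the minimum at the reactant end of the path at ωB97M-V/def2-TZVP//B3LYP-D3(BJ)/def2-SVP in the gas phase was 46.6 kcal/mol too low.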